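How high is the barrier for turning a fluorophenyl ring about the single bond that ties it to a heteroaromatic core? Begin with the drawings, and come to the energies only after that. Coordinates and energies were taken from OrbMol v2 (a neural network potential). Each molecule here carries that ring, and each core has a different edge to offer it. The step, each time, is a biaryl-type turn through the plane.

Take case A, `Clc1c[c:6]2c([nH][c:8]([c:2]2-[c:3]2[c:1](F)ccc[cH:5]2)C(O)=[O:7])cc1`, an indole acid whose benzene half carries a chlorine; the moving bond C2-C3 joins the pyrrole half to the fluorophenyl ring. Next to the axis of case A, C1 bears a fluorine, C5 bears a hydrogen, C8 bears an acyl carbon and C6 belongs to a fused ring. In the flat form of case A C8 lines up with C5, and C6 with C1. In the form it leaves the twist about C2-C3 of case A is about 55°, at the saddle point 4°, in the form it reaches about 55°.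

Now take case B, `O=C(O)COc1c[cH:13][c:14]2[c:12](-[c:9]3[c:15](ccc[cH:16]3)F)[n:10]oc2c1Cl`, a benzisoxazole whose benzene half carries a chlorine and an oxyacetic acid chain; the moving bond C12-C9 joins the isoxazole carbon to the fluorophenyl ring. Next to the axis of case B, C15 bears a fluorine, C16 bears a hydrogen, C14 belongs to a fused ring and N10 is bare. Going through the plane brings C14 of case B past C16 and N10 past C15. The twist of one ring against the other of case B is about 45° in the form it leaves, 0° at the saddle and about 45° in the form it reaches.

Then take case C, `c1([C@H]2c3[c:20]([NH:19]C([C@H](S2)C)=O)[n:18](-[c:21]2[cH:23]ccc[c:22]2F)[n:17]c3C)ccc(Oc2ccccc2)cc1`, a methyl pyrazole fused to a ring that holds an amide, a sulfur and a phenoxyphenyl group; the moving bond N18-C21 joins a pyrazole nitrogen to the fluorophenyl ring. Of the four atoms beside the axis of case C, N17 is bare, C20 belongs to a fused ring, C23 bears a hydrogen and C22 bears a fluorine. In the flat form of case C C20 lines up with C23, and N17 with C22. The angle between the two ring planes of case C goes from about 55° in the form it leaves to 3° in the transition structure and to about 70° in the form it reaches.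

How do the barriers rank? The potential imitates ωB97M-V/def2-TZVPD. With the drawings read, turn to the energies. Gas-phase electronic energy is meant, counted from the starting minimum. The computation shows a 2.7 kcal/mol barrier for case B. It goes on to give an 8.0 kcal/mol barrier for case C and a 14.3 kcal/mol barrier for case A. A single starting conformer stands behind each barrier. Set the cases side by side. The barriers rise in the order case B, case C, case A.

Now look at the edge where the hydrogen of the fluorophenyl ring goes by. On the edge where C8 of case A faces C5, the closest contact at the saddle point is O7···H5 at 1.99 Å. On the edge where C14 of case B faces C16, the closest contact at the saddle point is H13···H16 at 1.90 Å. Where C20 of case C passes C23, the nearest approach is H19···H23 at 2.17 Å. These are different molecules, so a gap in barrier need not come from the axis alone.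

Last, compare the end of each step with its start. The end minus the start of case A comes to 0.0 kcal/mol, and the two count as level. The end of case B lies at 0.0 kcal/mol against the start, which counts as level. The step of case C ends 1.7 kcal/mol above its start. Keep these figures tied to these drawings and this calculation. Each molecule has a single located saddle point here, and others may exist.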